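Student: What does the transition state look like when the dimethylamino group in `C=[C:2]=[CH:4][C:7](N)(N)[N:9](C)C` moves along the chain, and how high is the climb?

Tutor: Let me begin with what a forecaster thought on seeing only the structures. The forecaster pictured the step as a walk of the dimethylamino nitrogen along the three-carbon chain. The drawn structures say this much. N9-C7 breaks, and N9-C2 forms at the central allene carbon. C7 carries two further amino groups in reactant and product alike, and the product is `C=[C:2]([CH:4]=[C:7](N)N)[N:9](C)C`. The reacting atoms N9, C2, C4 and C7 form a ring of four atoms at the transition state.

The forecaster reasoned that the two amino groups on C7 would steady a cationic centre there once the nitrogen started to leave. It reasoned that the central allene carbon should be the natural place for the lone pair of N9 to attack. The forecaster therefore expected a charge-separated saddle point, with the old bond considerably stretched and the new contact expected to be the longer of the two. The forecaster judged that the product's conjugated diene, bought at the price of an allene, should make the step strongly downhill, and it inferred that the saddle point would lie toward the reactant side. For the barrier, the forecaster argued that the constrained ring and the separation of charge with no solvent around should keep it from being tiny.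

Now to the calculation, geometry to start with. The nitrogen sets out from an N9-C7 distance of 1.49 Å at the reactant end of the path. The optimised saddle point has an N9-C7 distance of 1.67 Å at the transition state. On this breaking bond, the forecast of 2.02 Å for N9-C7 came out 0.35 Å too long. The new contact appears there as an N9-C2 distance of 1.85 Å, and it settles at an N9-C2 distance of 1.43 Å at the product end of the path. The blind forecast of 2.22 Å for N9-C2 at the transition state came out 0.37 Å too long.

How far have the bonds come at that point? A word on terms is needed here: by bond order is meant the Wiberg bond order in the IAO basis, by charge the IAO charge. In these terms, N9-C2 stands at 48% of its change in bond order at the transition state, and N9-C7 stands at 25% of its change in bond order. For the pair, the two forming and breaking bonds have made 36% of their change in bond order on average. As to where the saddle point lies on the path: the blind forecast that the transition state would be early holds: the saddle point is early.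

That leaves your second question, the height. The convention is this: barriers are counted from the minimum at the reactant end of the path; unless something else is named they are given in electronic energy, in the gas phase, at B3LYP-D3(BJ)/def2-SVP. The migration of the nitrogen costs a barrier of 31.0 kcal/mol in electronic energy above the minimum at the reactant end of the path at B3LYP-D3(BJ)/def2-SVP in the gas phase. Set against that number, the blind forecast of 27.0 kcal/mol for the barrier in electronic energy above the minimum at the reactant end of the path at B3LYP-D3(BJ)/def2-SVP in the gas phase came out 4.0 kcal/mol too low.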